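`N[CH:9]1[CH2:8][O:1][CH:2]1O`

Four atoms carry every change in this step: O1, C2, C9 and C8. In the reactant `N[CH:9]1[CH2:8][O:1][CH:2]1O` they are joined as O1 to C2, C2 to C9, C9 to C8 and C8 to O1. C2 bears a hydroxyl group and C9 an amino group; C8 is a methylene carbon.

What must happen to reach the products? The whole step reads `N[CH:9]1[CH2:8][O:1][CH:2]1O>>O[CH:2]=[O:1].N[CH:9]=[CH2:8]`. C2-C9 breaks and C8-O1 breaks. These two bonds lie opposite each other, so the molecule comes apart into two pieces. C2-O1 rises to a double bond and stays in `O[CH:2]=[O:1]`, where C2 keeps its hydroxyl group. C9-C8 rises to a double bond and stays in `N[CH:9]=[CH2:8]`, where C9 keeps its amino group.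

What does the saddle point look like? The reacting atoms form a ring of four atoms there, the same O1, C2, C9 and C8. The saddle point and the minima on both sides of it were optimised at B3LYP-D3(BJ)/def2-SVP in the gas phase. Every other level named below is a single point on those structures.

How are the energies to be read? As a convention, what follows is electronic energy at B3LYP-D3(BJ)/def2-SVP in the gas phase wherever nothing else is named, with each barrier counted from the minimum at the reactant end of the path.

What remains open is how the height of this one saddle point reads when the level is changed. How much of it belongs to the dispersion term? What does each of the two levels with the other basis set do to it?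

The dispersion term is taken up at the start, with the basis set kept as it is. For this step, at B3LYP-D3(BJ)/def2-SVP, in electronic energy, the D3(BJ) dispersion term moves the barrier, counted from the minimum at the reactant end of the path, by 0.3 kcal/mol, which counts as about the same.

Next comes the change of level to M06-2X/def2-TZVP. On the same structures, in electronic energy in the gas phase, the change from B3LYP-D3(BJ)/def2-SVP to M06-2X/def2-TZVP//B3LYP-D3(BJ)/def2-SVP raises the barrier, counted from the minimum at the reactant end of the path, by 3.1 kcal/mol.

Then ωB97M-V/def2-TZVP. Here, in electronic energy in the gas phase, the change from B3LYP-D3(BJ)/def2-SVP to ωB97M-V/def2-TZVP//B3LYP-D3(BJ)/def2-SVP raises the barrier, counted from the minimum at the reactant end of the path, by 1.7 kcal/mol.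

How high, then, is the climb from `NC1COC1O` at each level? With the geometry's own level the calculation arrives at a 52.1 kcal/mol barrier in electronic energy above the minimum at the reactant end of the path at B3LYP-D3(BJ)/def2-SVP in the gas phase. Leaving the dispersion term out yields a 52.4 kcal/mol barrier in electronic energy above the minimum at the reactant end of the path at B3LYP/def2-SVP//B3LYP-D3(BJ)/def2-SVP in the gas phase. The third level in the sequence gives a 55.2 kcal/mol barrier in electronic energy above the minimum at the reactant end of the path at M06-2X/def2-TZVP//B3LYP-D3(BJ)/def2-SVP in the gas phase. The fourth returns a 53.8 kcal/mol barrier in electronic energy above the minimum at the reactant end of the path at ωB97M-V/def2-TZVP//B3LYP-D3(BJ)/def2-SVP in the gas phase.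

And what separates the two ends of the path, the ring compound on one side and the pair `O=CO` and `C=CN` on the other? The geometry's own level has a -20.4 kcal/mol reaction energy in electronic energy between the minima at the two ends of the path at B3LYP-D3(BJ)/def2-SVP in the gas phase. The single point with the dispersion term removed comes to a -21.8 kcal/mol reaction energy in electronic energy between the minima at the two ends of the path at B3LYP/def2-SVP//B3LYP-D3(BJ)/def2-SVP in the gas phase. For the third level the computed value is a -15.5 kcal/mol reaction energy in electronic energy between the minima at the two ends of the path at M06-2X/def2-TZVP//B3LYP-D3(BJ)/def2-SVP in the gas phase. The last of the four levels finds a -15.8 kcal/mol reaction energy in electronic energy between the minima at the two ends of the path at ωB97M-V/def2-TZVP//B3LYP-D3(BJ)/def2-SVP in the gas phase.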